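Student: In `C/[C:6](N)=[N:7]/[CH:3](C)[OH:8]>>C[C:6](N)(/[N:7]=[CH:3]\C)[OH:8]`, how does the hydroxyl group get from one carbon to the other, and how high is the climb?

Tutor: Start with what the drawing shows. The reactant is `C/[C:6](N)=[N:7]/[CH:3](C)[OH:8]`. C6 carries a methyl group and an amino group and is doubly bonded to N7. N7 is singly bonded to C3, and C3 bears a hydrogen, a methyl group and the hydroxyl oxygen O8. In the product, `C[C:6](N)(/[N:7]=[CH:3]\C)[OH:8]`, O8 sits on C6, beside the same methyl and amino groups, and the double bond now lies between N7 and C3. So C6-O8 forms and C3-O8 breaks, while C6-N7 drops to a single bond and C3-N7 rises to a double bond. The hydroxyl hydrogen is on O8 on both sides of the arrow. The reacting atoms C3, N7, C6 and O8 form a ring of four atoms at the transition state.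

Before any number, here is what a forecaster who saw only the structures made of this. The forecaster reasoned that a lone pair on O8 could reach C6, which it thought to be polarised by N7. It therefore expected the new bond to C6 to start changing ahead of the old bond to C3, with the cleavage expected only afterwards. The forecaster argued that such a staggered sequence should make the path read as two stages over one saddle. The forecaster judged the product to lie above the reactant, so the transition state was expected to come late. The forecaster thought that a ring of four atoms with no proton relay should be costly, and that the groups on C6 would help little with it.

Now walk along the computed path. Two conventions come with it: the level is B3LYP-D3(BJ)/def2-SVP in the gas phase and the energies are given in electronic energy, unless something else is named; a barrier is counted from the minimum at the reactant end of the path. Also, the bond orders are of Wiberg's kind, in the IAO basis.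

Look at the oxygen near the reactant end of the stretch and ask which carbon it belongs to. 2% into the stretch of the path in which the bonds change, the electronic energy at B3LYP-D3(BJ)/def2-SVP in the gas phase stands at 42.7 kcal/mol above the minimum at the reactant end of the path; C6-O8 is 2.35 Å long (bond order 0.04), C3-O8 is 1.57 Å long (0.84).

Next, where on this stretch is the top? The transition state comes at 43% of the stretch of the path in which the bonds change. On that location, the blind forecast that the transition state would be late does not hold: judged by how far the bond changes have come, the transition state is central.

At the top the calculation gives a 67.4 kcal/mol barrier in electronic energy above the minimum at the reactant end of the path at B3LYP-D3(BJ)/def2-SVP in the gas phase. A single-point energy on the same geometries yields a 68.5 kcal/mol barrier in electronic energy above the minimum at the reactant end of the path at ωB97M-V/def2-TZVP//B3LYP-D3(BJ)/def2-SVP in the gas phase. As for the height, the blind forecast of 45.0 kcal/mol for the barrier in electronic energy above the minimum at the reactant end of the path at B3LYP-D3(BJ)/def2-SVP in the gas phase lies 22.4 kcal/mol under the calculated value.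

Beyond the top, look at the oxygen again and at its two carbon neighbours. 75% into the stretch of the path in which the bonds change, the electronic energy at B3LYP-D3(BJ)/def2-SVP in the gas phase stands at 50.4 kcal/mol above the minimum at the reactant end of the path; C6-O8 is 1.83 Å long (bond order 0.64), C3-O8 is 2.34 Å long (0.06).

Does the path show one stage or two? The blind forecast that the path would run in two stages does not hold: the path has a single stage.

That leaves the sequence of the two carbon-oxygen bonds. For the one that forms, C6-O8 reaches half of its change at 55% of the stretch of the path in which the bonds change. For the one that breaks, C3-O8 reaches half of its change at 36% of that stretch. Turning to the sequence itself: the blind forecast that C6-O8 would change before C3-O8 along the path has the numbers leaning against it: they put C3-O8 ahead, though not by enough on every measure for a firm call.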